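`[H]/[N:1]=[CH:6]/[C:9]1(C)C(=C)[N:8]1[CH3:2]`

Three bonds carry the change in connectivity in this step: N1-H2 forms, C2-H2 breaks, and C9-N8 breaks. The reaction, with labels on the reacting atoms, is `[H]/[N:1]=[CH:6]/[C:9]1(C)C(=C)[N:8]1[CH3:2]>>C=C([N:8]=[CH2:2])/[C:9](C)=[CH:6]\[NH2:1]`.

In the reactant `[H]/[N:1]=[CH:6]/[C:9]1(C)C(=C)[N:8]1[CH3:2]`, N8 and C9 are members of a three-membered ring whose remaining carbon bears an exocyclic methylene group. N8 carries the methyl group C2, from which H2 departs. C9 carries a methyl group of its own and the imine carbon C6, which is doubly bonded to N1. The hydrogen thus travels from the carbon on one side of the ring nitrogen to the imine nitrogen on the other side of the molecule, and the small ring opens in the same step. The drawn structures show what goes along with this. C2-N8 rises to a double bond, C9-C6 rises to a double bond, and N1-C6 drops to a single bond. The product `[CH2:2]=[N:8]C(=C)/[C:9](C)=[CH:6]\[NH2:1]` is an open chain with a primary amino group at N1. At the saddle point the reacting atoms N1, H2, C2, N8, C9 and C6 form a ring of six atoms.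

The saddle point and the minima on either side of it were optimised at B3LYP-D3(BJ)/def2-SVP; every other level enters as a single point on those structures. Two questions are then open for this case. How high is the barrier at each of the levels? By how much does the number move against the value at the geometry's own level?

As to convention, what follows is electronic energy at B3LYP-D3(BJ)/def2-SVP in the gas phase wherever nothing else is named, with each barrier counted from the minimum at the reactant end of the path.

For the height of the step, with the saddle point and the minima on both sides kept as optimised at B3LYP-D3(BJ)/def2-SVP, the barrier in electronic energy above the minimum at the reactant end of the path in the gas phase comes to 21.5 kcal/mol at B3LYP-D3(BJ)/def2-SVP, 22.6 kcal/mol at B3LYP/def2-SVP, 29.9 kcal/mol at M06-2X/def2-TZVP and 28.4 kcal/mol at ωB97M-V/def2-TZVP.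

The reaction energies are a separate matter. At the geometry's own level the calculation gives a reaction energy in electronic energy between the minima at the two ends of the path at B3LYP-D3(BJ)/def2-SVP in the gas phase that comes to -24.5 kcal/mol. With the dispersion correction left out, the calculation gives a reaction energy in electronic energy between the minima at the two ends of the path at B3LYP/def2-SVP//B3LYP-D3(BJ)/def2-SVP in the gas phase that comes to -24.0 kcal/mol. The next single point yields a reaction energy in electronic energy between the minima at the two ends of the path at M06-2X/def2-TZVP//B3LYP-D3(BJ)/def2-SVP in the gas phase that comes to -22.5 kcal/mol. The final one yields a reaction energy in electronic energy between the minima at the two ends of the path at ωB97M-V/def2-TZVP//B3LYP-D3(BJ)/def2-SVP in the gas phase that comes to -23.1 kcal/mol.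

There remain the shifts of the barrier, taken in the same order of levels. According to the calculation, going from B3LYP-D3(BJ)/def2-SVP to B3LYP/def2-SVP//B3LYP-D3(BJ)/def2-SVP, in electronic energy in the gas phase, raises the barrier, counted from the minimum at the reactant end of the path, by 1.1 kcal/mol. For the next level, going from B3LYP-D3(BJ)/def2-SVP to M06-2X/def2-TZVP//B3LYP-D3(BJ)/def2-SVP, in electronic energy in the gas phase, raises the barrier, counted from the minimum at the reactant end of the path, by 8.5 kcal/mol. Finally, going from B3LYP-D3(BJ)/def2-SVP to ωB97M-V/def2-TZVP//B3LYP-D3(BJ)/def2-SVP, in electronic energy in the gas phase, raises the barrier, counted from the minimum at the reactant end of the path, by 6.9 kcal/mol.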